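`O=[C:4]1[C@H:3]2[C@@H](c3ccc(C(F)(F)F)cc3)C[C@H:5]([CH:8]=[CH:7]2)[O:9]1`

In the reactant, the carbonyl carbon C4 carries a doubly bonded oxygen and is joined to C3 on one side and to the ring oxygen O9 on the other, and O9 is joined in turn to C5. C3 is bonded to C7 and C5 is bonded to C8, and C7 and C8 are the two carbons of the one ring double bond. The carbon next to C3 bears a phenyl ring with a trifluoromethyl group at its para position, and a methylene group stands next to C5. The reactant is bicyclic: a six-membered carbocycle spanned by a lactone bridge.

The reaction as drawn is `O=[C:4]1[C@H:3]2[C@@H](c3ccc(C(F)(F)F)cc3)C[C@H:5]([CH:8]=[CH:7]2)[O:9]1>>O=[C:4]=[O:9].FC(F)(F)c1ccc([C@H]2C[CH:5]=[CH:8][CH:7]=[CH:3]2)cc1`. The step drawn here, read from left to right, is a retro-Diels-Alder loss of carbon dioxide from the bicyclic adduct of a 2-pyrone and an alkene. Two bonds break, C3-C4 and C5-O9, and C4 departs with both of its oxygens as carbon dioxide. In the drawing, O9-C4 rises to a double bond, C3-C7 and C8-C5 rise to double bonds, and C7-C8 drops to a single bond, so the remaining ring carries a diene spanning C3, C7, C8 and C5.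

From these structures one would expect the path to run in a single stage. The forecaster reasoned that C5-O9 would stretch ahead of C3-C4 because the oxygen end would be more polarizable (a mistake, as oxygen is more electronegative than carbon but less polarizable) and would gain more from delocalization into the carbonyl. The forecaster concluded that the transition state should be early because the reaction should be exothermic and driven by a stable small product. The forecaster guessed a figure for the barrier from the reaction type.

What follows is electronic energy at B3LYP-D3(BJ)/def2-SVP in the gas phase wherever nothing else is named, with each barrier counted from the minimum at the reactant end of the path. The charges are IAO charges and the bond orders are of Wiberg's kind, in the IAO basis.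

Look at C3-C4 and C5-O9: 23% into the stretch of the path in which the bonds change, the electronic energy at B3LYP-D3(BJ)/def2-SVP in the gas phase stands at 21.6 kcal/mol above the minimum at the reactant end of the path; C3-C4 is 1.57 Å long (bond order 0.88), C5-O9 is 1.91 Å long (0.62).

Where does the transition state lie? The transition state lies at 51% of the stretch of the path in which the bonds change. On the position of the saddle point among the bond changes, the blind forecast that the transition state would be early does not hold: judged by how far the bond changes have come at the transition state, 54% on average (under 40% early, over 60% late), the transition state is central; the per cent of the stretch says where it lies on the way, which is another measure. The blind forecast that the path would run in one stage holds: the path has a single stage.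

Do C3-C4 and C5-O9 change together or one after the other? The forecast that C5-O9 would change before C3-C4 along the path holds: along the path C5-O9 changes before C3-C4. C5-O9 reaches half of its change at 38% of the stretch of the path in which the bonds change, while C3-C4 reaches half of its change at 60% of that stretch.

How high is the barrier? The calculation gives a barrier of 38.7 kcal/mol in electronic energy above the minimum at the reactant end of the path at ωB97M-V/def2-TZVP//B3LYP-D3(BJ)/def2-SVP in the gas phase. The path's own profile has a barrier of 31.8 kcal/mol in electronic energy above the minimum at the reactant end of the path at B3LYP-D3(BJ)/def2-SVP in the gas phase. The blind forecast of 30.0 kcal/mol for the barrier in electronic energy above the minimum at the reactant end of the path at B3LYP-D3(BJ)/def2-SVP in the gas phase came out 1.8 kcal/mol too low, which counts as a hit.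

Return to C3-C4 and C5-O9: 98% into the stretch of the path in which the bonds change, the electronic energy at B3LYP-D3(BJ)/def2-SVP in the gas phase stands at 10.4 kcal/mol above the minimum at the reactant end of the path; C3-C4 is 2.37 Å long (bond order 0.09), C5-O9 is 2.55 Å long (0.02). At 98% of that stretch the path is not yet at its end: the energy there lies 19.2 kcal/mol above the minimum at the product end of the path. The step comes with a -8.8 kcal/mol reaction energy in electronic energy between the minima at the two ends of the path at B3LYP-D3(BJ)/def2-SVP in the gas phase.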